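`COC[CH2:4][OH:5].CC(C)[CH:3]=[O:7]`

The carbinol carbon C4 carries the hydroxyl group O5-H5, the hydrogen H4 and a methoxymethyl group, whose ether oxygen stands two bonds from C4. The carbonyl carbon C3 of the partner carries an isopropyl group and is double-bonded to O7. The reaction as drawn is `COC[CH2:4][OH:5].CC(C)[CH:3]=[O:7]>>COC[CH:4]=[O:5].CC(C)[CH2:3][OH:7]`. As drawn, from left to right, this step is an uncatalysed transfer of two hydrogens from an alcohol to a carbonyl group. The bonds H4-C4 and O5-H5 break, while H4-C3 and H5-O7 form. C4-O5 rises to a double bond, and C3-O7 drops to a single bond.

From the structures one would expect H4 to travel as a hydride from C4 to C3 while H5 travels as a proton from O5 to O7. The forecaster pictured both moving in one concerted motion. The forecaster reasoned that this transfer would be intrinsically difficult, since the hydride would have to bridge two carbons and the proton two oxygens. It reasoned that no Lewis acid would be there to polarise the carbonyl group. The ether oxygen was thought to give little help, and its mild withdrawal of electrons was thought to disfavour hydride departure slightly. For the whole step, the forecaster argued that the two halves would be nearly mirror images. The isopropyl-substituted aldehyde should be somewhat better stabilised than the methoxymethyl-substituted one, and trading the former for the latter should make the step slightly uphill.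

Barriers are counted from the separated molecules; unless something else is named they are given in electronic energy, in the gas phase, at ωB97M-V/def2-TZVP//B3LYP-D3(BJ)/def2-SVP. The calculation gives a barrier in electronic energy above the separated molecules at ωB97M-V/def2-TZVP//B3LYP-D3(BJ)/def2-SVP in the gas phase that comes to 29.1 kcal/mol. The blind forecast of 35.0 kcal/mol for the barrier in electronic energy above the separated molecules at ωB97M-V/def2-TZVP//B3LYP-D3(BJ)/def2-SVP in the gas phase lies 5.9 kcal/mol over the calculated value.

The complex that the two partners form offers a second starting point, and from it the calculation reports a barrier in electronic energy above the complex of the two partners at ωB97M-V/def2-TZVP//B3LYP-D3(BJ)/def2-SVP in the gas phase that comes to 33.1 kcal/mol. Counted from the complex of the two partners the barrier in electronic energy at B3LYP-D3(BJ)/def2-SVP in the gas phase is 7.8 kcal/mol higher than counted from the separated molecules. Keep basis-set superposition in mind: with a double-zeta basis, partners that sit close use each other's basis functions, so the complex and the saddle point both come out a few kcal/mol too low relative to the separated molecules.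

The same geometries can also be read at other levels of theory. With the saddle point and the minima on both sides kept as optimised at B3LYP-D3(BJ)/def2-SVP, the barrier in electronic energy above the separated molecules in the gas phase comes to 20.5 kcal/mol at B3LYP-D3(BJ)/def2-SVP, 29.4 kcal/mol at B3LYP/6-31G(d), 25.5 kcal/mol at B3LYP-D3(BJ)/def2-TZVP and 29.1 kcal/mol at ωB97M-V/def2-TZVP. Going from B3LYP-D3(BJ)/def2-SVP to B3LYP/6-31G(d)//B3LYP-D3(BJ)/def2-SVP, in electronic energy in the gas phase, raises the barrier, counted from the separated molecules, by 8.9 kcal/mol. Going from B3LYP-D3(BJ)/def2-SVP to B3LYP-D3(BJ)/def2-TZVP//B3LYP-D3(BJ)/def2-SVP, in electronic energy in the gas phase, raises the barrier, counted from the separated molecules, by 5.0 kcal/mol.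

The step leads on to the aldehyde `COCC=O` and the alcohol `CC(C)CO`. The path ends with a reaction energy in electronic energy between the minima at the two ends of the path at ωB97M-V/def2-TZVP//B3LYP-D3(BJ)/def2-SVP in the gas phase that comes to 1.4 kcal/mol. The same path shows a reaction energy in electronic energy between the minima at the two ends of the path at B3LYP-D3(BJ)/def2-SVP in the gas phase that comes to 1.8 kcal/mol. The two sides have a reaction energy in electronic energy between the separate, relaxed molecules of the two sides at ωB97M-V/def2-TZVP//B3LYP-D3(BJ)/def2-SVP in the gas phase that comes to 4.8 kcal/mol. The blind forecast of 2.0 kcal/mol for the reaction energy in electronic energy between the separate, relaxed molecules of the two sides at ωB97M-V/def2-TZVP//B3LYP-D3(BJ)/def2-SVP in the gas phase lies 2.8 kcal/mol under the calculated value.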